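In the step `c1cc2cc(ccc2cc1C(=O)O)CC[C@@H]1[CH:7]NC(=O)NC1=O.O=C([CH:6]=[CH2:5])OC>>[CH2:5]([CH:6]C(OC)=O)[C@H:7]1NC(NC(=O)[C@@H]1CCc1ccc2c(c1)ccc(C(O)=O)c2)=O`, C7 of the substrate is a ring carbon bearing one hydrogen, bonded to a ring nitrogen that carries hydrogen and to the ring carbon that holds the side chain. That side chain is a two-carbon tether ending in a naphthalene with a carboxylic acid group. The ring has six atoms, among them two nitrogens and two carbonyl carbons. In the methyl acrylate, C5 is the methylene end of the alkene, and C6 bears the ester group. As drawn, the step is an addition of a carbon radical to an alkene that bears an acceptor group. One new bond is required: C7-C5 forms, and C5-C6 becomes single. No bond breaks as drawn. In the product, the radical centre is C6, which bears the ester group, and C7 is a ring carbon carrying the new chain. How long is the forming bond at the transition state? How far has the alkene bond stretched there? The calculation places C7-C5 measuring 2.29 Å in the transition state, beside C5-C6 measuring 1.35 Å in the transition state. The alkene of the methyl acrylate, for comparison, has C5-C6 of length 1.32 Å at the path's start. The two bonds then appear as C7-C5 measuring 1.55 Å at the end of the path and C5-C6 measuring 1.48 Å at the path's end. What is the barrier, and where does the step finish in energy? For the energies, the zero is the two partners' complex, with gas-phase electronic energy. The source of energies and coordinates is the neural network potential OrbMol v2. The addition faces a barrier of 4.7 kcal/mol. The computed balance of the step is a reaction energy of -21.8 kcal/mol, between the two end minima. Just one starting arrangement and conformer of the partners was followed. The potential stands in for ωB97M-V with def2-TZVPD.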